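The bonds to be made and unmade in `C/[N:1]=[CH:8]/C.N/[CH:6]=[N:4]\O>>C[N:1]1[C@H:6](N)[N:4](O)[C@H:8]1C` are C8-N4 and N1-C6, which are new, and C8-N1 and C6-N4, which are double bonds in the reactants and single bonds in the product. Its class: steps of two public data sets, computed anew, in which bonds between the same elements form, break and change their order in the same pattern. The imine `C/[CH:8]=[N:1]/C` has a methyl group and a hydrogen on C8 and a methyl group on N1, and its two methyl groups are drawn trans across the C8-N1 double bond. The amidoxime `N/[CH:6]=[N:4]\O` has an amino group and a hydrogen on C6 and a hydroxy group on N4, and its amino and hydroxy groups are drawn cis across the C6-N4 double bond. Both molecules are neutral, and neither carries a formal charge. Each brings one carbon-nitrogen double bond to the step, and the new bonds cross between these two units. C8-N4 forms between the imine carbon and the amidoxime nitrogen, and N1-C6 forms between the imine nitrogen and the amidoxime carbon. C8-N1 drops to a single bond, and C6-N4 drops to a single bond. Two bonds form and none breaks, so every atom of both reactants stays in one molecule and no hydrogen changes its place. At the saddle point the reacting atoms form a ring of four atoms. What is new in the product `C[C@H:8]1[N:1](C)[C@H:6](N)[N:4]1O` is a saturated four-membered ring in which nitrogen and carbon alternate: N1 bears the methyl group, N4 the hydroxy group, C6 the amino group and a hydrogen, and C8 the methyl group and a hydrogen, with C6 and C8 drawn as stereocentres. Counted from the separated molecules: electronic energies, gas phase, geometries from B3LYP-D3(BJ)/def2-SVP throughout. This step's barrier is 52.8 kcal/mol at B3LYP/def2-SVP and 46.3 kcal/mol at B3LYP-D3(BJ)/def2-SVP: it moves by -6.5 kcal/mol. The 31 steps of its class computed alike show -6.5 kcal/mol in the median for that change, eight of ten between -6.9 kcal/mol and -5.5 kcal/mol: this step lies inside that span. Add the class's median to a barrier at B3LYP/def2-SVP: in eight of ten or more of these steps the sum lay within 1.0 kcal/mol of the barrier at B3LYP-D3(BJ)/def2-SVP; on a next step of the class allow for as much. On this step itself 52.8 kcal/mol with the median added gives 46.3 kcal/mol, 0.0 kcal/mol from the 46.3 kcal/mol at B3LYP-D3(BJ)/def2-SVP: within that allowance; taken as it is, the barrier at B3LYP/def2-SVP misses that at B3LYP-D3(BJ)/def2-SVP by 6.5 kcal/mol; this step is one of the 31 steps counted.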